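The forecaster thought at first sight that this would be a costly rearrangement. The reactant is `N#C[C@@H](N)CCO`, with labels `N[C@H:5]([C:6]#[N:7])[CH2:2][CH2:1]O`, and the product is `C[C@H](O)N=C=CN`, with labels `N[CH:5]=[C:6]=[N:7][C@@H:1](O)[CH3:2]`. Read off the drawings, two bonds form and two break. C2-H1 forms and C1-N7 forms. C1-H1 breaks and C5-C2 breaks. The reacting atoms form a ring of six atoms at the transition state. In the product C2 is a methyl carbon, and C1 carries the hydroxyl group and N7.

The forecaster reasoned that the cyano group would have to bend strongly. It reasoned, mistakenly, that the carbon-carbon bond to be cut would have nothing to weaken it beyond the amino group on C5; the cyano group on C5 weakens it too. The hydrogen was expected to move in a poorly aligned geometry. The forecaster judged that the amino group on C5 and the hydroxyl group on C1 would help only slightly against the distortion required. A very high barrier was therefore expected. The forecaster thought that the product would be less stable than the reactant, so that the transition state should be late. It expected the carbon-carbon bond to be largely broken there, and it expected the new bond from carbon to hydrogen to be close to complete.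

The data set of Grambow, Pattanaik and Green reports no path followed down from this saddle point; it checked that the motion of the imaginary mode fits the bonds that change. The saddle point and the energies at B97-D3/def2-mSVP are the set's: electronic energies in the gas phase, each side as the set optimised it. Ours, at B3LYP-D3(BJ)/def2-SVP on the set's geometries, are the bond orders (Wiberg, IAO basis), the IAO charges and any energy named at that level.

The hydrogen is a good place to begin. The optimised reactant has C1-H1 at 1.11 Å in the reactant. At the saddle point the calculation finds C1-H1 at 1.43 Å at the transition state and C2-H1 at 1.31 Å. For the new bond to the hydrogen, the forecast of 1.45 Å for C2-H1 was 0.14 Å too long, which counts as a hit. For reference, the same bond shows C2-H1 at 1.10 Å in the product.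

Next comes the carbon-carbon bond that is cut. The computed geometries have C5-C2 at 1.55 Å in the reactant and C5-C2 at 2.40 Å at the transition state. The forecast of 2.15 Å for C5-C2 was 0.25 Å too short.

The remaining bond is the one from nitrogen to C1. The saddle point has C1-N7 at 2.56 Å, set against C1-N7 at 1.49 Å in the product. In bond orders, the bond order of C1-N7 at the transition state, 0.14, is smaller than that of C2-H1, 0.49. For the two bonds that break, the bond order of C1-H1 at the transition state, 0.39, is larger than that of C5-C2, 0.28. The cyano group and its neighbour show a C6-N7 bond order of 2.58 at the transition state and a C5-C6 bond order of 1.32.

The charges can be set side by side, atom by atom. C5 carries -0.02 e on C5 in the reactant and -0.24 e on C5 at the transition state. N7 carries -0.23 e on N7 in the reactant and -0.37 e on N7 at the transition state. C1 carries -0.03 e on C1 in the reactant and 0.10 e on C1 at the transition state.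

How far has each bond come? For the two bonds that form, C2-H1 has made 51% of its change in bond order, and C1-N7 has made 15% of its change in bond order. By this measure, C2-H1 falls short of the forecast that it would be close to complete. For the two that break, C1-H1 has made 59% of its change in bond order, and C5-C2 has made 72% of its change in bond order. At the transition state, C5-C2 is further along than C1-N7. On average the four forming and breaking bonds stand at 49% of their change in bond order at the transition state. As for where the saddle point stands between the two sides, the blind forecast that the transition state would be late does not hold: the transition state is central.

The vibrational analysis shows a single imaginary frequency of 1220i cm-1.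

Now the energies. The step comes with a 19.7 kcal/mol reaction energy. The way back has a reverse barrier above the product that comes to 68.0 kcal/mol. In the forward direction the calculation gives a barrier above the reactant that comes to 87.6 kcal/mol. The blind forecast of 75.0 kcal/mol for the barrier was 12.6 kcal/mol too low.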